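Question: in the reaction `C[C:4](=[CH2:2])[C:9](F)=[CH2:5].[CH2:8]=[O:6]>>C[C:4]1=[C:9](F)[CH2:5][CH2:8][O:6][CH2:2]1`, which has come furthest at the transition state, the new bond between the carbonyl carbon and the methylene end next to the fluorine-bearing carbon, or the new bond from the carbonyl oxygen?

Answer. A diene with a methyl group and a fluorine on its two inner carbons meets a carbonyl compound. Two bonds form, C5-C8 and C2-O6, and a six-membered ring with one oxygen closes. As to the names used below, partner A is `[CH2:2]=[C:4](C)[C:9](=[CH2:5])F`, which bears C2, C4, C5 and C9, and partner B is `[CH2:8]=[O:6]`, which bears O6 and C8. In the calculation the reactant end of the path is one complex in which the two partners lie side by side.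

Reactant end of the path, transition state, product end: in that order, the Wiberg orders (IAO basis, at B3LYP-D3(BJ)/def2-SVP) of the bonds that change: C5-C8 0.00, 0.50, 0.99; C2-O6 0.01, 0.31, 0.98; C9-C4 1.05, 1.32, 1.79; C5-C9 1.83, 1.36, 1.02; C4-C2 1.86, 1.51, 1.00; C8-O6 1.98, 1.47, 0.97. The bond C5-C8 joins the methylene end beside the fluorine-bearing carbon to the carbonyl carbon, the bond C2-O6 joins the methylene end beside the methyl-bearing carbon to the oxygen, and at the transition state C5-C8, which forms, has gone through 51% of its change in bond order, the most among the bonds that form or break, and C2-O6, which forms, through 31%, the least.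

In e, and once more in the order reactant end of the path, transition state, product end, the labelled atoms bear these IAO charges, at B3LYP-D3(BJ)/def2-SVP: C5 -0.36, -0.32, -0.28; C9 0.29, 0.33, 0.26; C4 0.00, -0.05, -0.07; C2 -0.29, -0.15, -0.03; C8 0.15, 0.04, -0.03; O6 -0.35, -0.46, -0.39. O6 and C8 are the two atoms of the carbonyl group, and the two largest shifts toward negative charge among the labelled atoms on the way to the transition state are O6's and C8's: 0.11 e and 0.11 e. C2 is the terminal methylene carbon of the diene that becomes the neighbour of the ring oxygen, and among the labelled atoms C2 has become more positive by 0.14 e on the way to the transition state, more than any other. With the four labelled diene carbons, the methyl group and the fluorine counted as one molecule, partner A as a whole bears a net charge of +0.22 e at the transition state: it has given up that much negative charge to the other partner.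

Reactant end of the path, transition state, product end: in that order, the sum of the Wiberg orders of the changing bonds that end at one atom: O6 (C2-O6 and C8-O6): 1.99, 1.78, 1.95, the transition state's the lowest of the three; C8 (C5-C8 and C8-O6): 1.98, 1.97, 1.96, all three within 0.10 of each other; C2 (C2-O6 and C4-C2): 1.87, 1.82, 1.98, the transition state's neither the lowest nor the highest of the three by as much as 0.10.

For the ring closure through C5-C8 and C2-O6 the calculation gives a barrier of 22.2 kcal/mol in electronic energy above the separated molecules at ωB97M-V/def2-TZVP//B3LYP-D3(BJ)/def2-SVP in the gas phase.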